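Take the step as drawn: `O=C(c1ccc[c:2]([N+:1]#[C-:3])c1)C(F)(F)F>>O=C(c1ccc[c:2]([C:3]#[N:1])c1)C(F)(F)F`. Start at C2, a carbon of a six-membered benzene ring. On the left-hand side it carries an isocyano group through N1, and C3 is the outer end of that group. Formal charges are drawn on this group: plus on N1, minus on C3. Both ring carbons next to C2 bear hydrogen and nothing else, so the reacting atoms have no substituent right beside them. The ring carbon two places round from C2 holds a trifluoroacetyl group: a ketone carbonyl attached to the ring, with a trifluoromethyl group on its other side. That puts the ketone meta to C2, and it is the same group on both sides of the arrow.

Now the right-hand side. The ring and the ketone are unchanged and the atom count is the same, so the two structures are isomers. C2 now carries a cyano group, attached through C3, with N1 as the outer end. The formal charges are gone. N1 and C3 are joined by a triple bond on both sides of the arrow; the difference lies in which of the two holds the ring. So two bonds are in play: C2-N1 breaks and C2-C3 forms, in the same step. The two-atom unit has swapped ends on the ring carbon. Every other bond in the molecule is drawn alike on both sides.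

How high is the saddle point between these two structures?

Each number in a solvent rests on single points at the gas-phase geometries, in electronic energy at B3LYP-D3(BJ)/def2-SVP, and is set against the gas phase; the barrier is counted from the minimum at the reactant end of the path; up to 0.5 kcal/mol counts as about the same. For this swap at C2, the calculation finds a barrier of 42.4 kcal/mol in the gas phase. With the conductor-like model, acetonitrile raises the barrier by 0.5 kcal/mol; toluene raises it by 0.3 kcal/mol: both count as about the same as in the gas phase. With SMD, acetonitrile lowers the barrier by 0.3 kcal/mol; toluene lowers it by 0.2 kcal/mol: both count as about the same as in the gas phase. For acetonitrile SMD leaves the barrier 0.8 kcal/mol below the conductor-like model's, the larger of the two gaps between the models. Charges are IAO charges. The labelled atoms are N1, the nitrogen of the isocyano group, C2, the ring carbon that bears the group, and C3, the outer isocyano carbon that becomes the cyano carbon; at them C2-N1 breaks and C2-C3 forms. Signs aside, the labelled atoms bear about as much charge at the transition state as at the reactant end of the path. In every 100 steps computed alike whose labelled atoms bear about as much charge, signs aside, at the transition state, acetonitrile in the conductor-like model lowers the barrier in 51, raises it in 16 and leaves it about the same in 33: this step belongs to the 33 with about the same barrier; in SMD acetonitrile leaves this step's barrier about the same.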